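I start with what the forecaster had in front of it. It saw the two drawn molecules, the ring they make, and the list of bonds that change. It saw no energy, no length, no bond order. I keep that line sharp.

Names next. In my notes partner A is `[N-:3]=[N+:6]=[O:1]`, which bears O1, N3 and N6, and partner B is `CC(=O)O[C:5]1=[CH:2]CCCC1`, which bears C2 and C5. The product is `CC(=O)O[C@:5]12CCCC[C@H:2]1[N:3]=[N:6][O:1]2`, a five-membered ring fused to the cyclohexane ring. Two new bonds close it. N3-C2 forms. O1-C5 forms. The acetoxy group stands on C5. C2 bears a hydrogen.

Now the retold reasoning. The forecaster reasoned that the acetoxy oxygen pushes electrons toward C2. It thought that C5 could carry some positive character. To the forecaster N3 was the electrophilic end of the dipole, and it pictured O1 as the nucleophilic end. The forecaster concluded that the pairing is a matched one. It expected N3-C2 to be clearly the tighter contact at the saddle point, and it expected O1-C5 to be still long there. On the energy, the forecaster argued that the dipole must bend at a cost. It thought that the alkene's donor character should ease the climb only in part. The reaction should give off a moderate amount of energy, in the forecaster's view. The forecaster judged that one advanced bond and one beginning bond should make a central transition state.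

I turn to the calculation, geometry to begin with. The reacting atoms form a ring of five atoms at the saddle point. I take the nitrogen end of that ring, where the optimised structure has N3-C2 measuring 1.98 Å at the transition state. On that contact: the forecast of 2.05 Å for N3-C2 is 0.07 Å longer than the calculated value and counts as a hit. Then the oxygen end, where I find O1-C5 measuring 2.11 Å. The forecast of 2.45 Å for O1-C5 is 0.34 Å longer than the calculated value.

Now I need an energy, and a convention for it: the level is ωB97X-D/def2-TZVP//B3LYP-D3(BJ)/def2-SVP in the gas phase and the energies are given in electronic energy, unless something else is named; a barrier is counted from the separated molecules. I ask what bending costs. The dipole needs 37.3 kcal/mol of electronic energy to distort partner A into its transition-state shape at B3LYP-D3(BJ)/def2-SVP in the gas phase. The alkene needs 12.8 kcal/mol of electronic energy to distort partner B into its transition-state shape at B3LYP-D3(BJ)/def2-SVP in the gas phase. Against these stands an electronic interaction energy of -25.5 kcal/mol between the two distorted partners at the transition state at B3LYP-D3(BJ)/def2-SVP in the gas phase. How high is the climb itself? The computed answer is a barrier of 34.3 kcal/mol in electronic energy above the separated molecules at ωB97X-D/def2-TZVP//B3LYP-D3(BJ)/def2-SVP in the gas phase. As for the height, the blind forecast of 25.0 kcal/mol for the barrier in electronic energy above the separated molecules at ωB97X-D/def2-TZVP//B3LYP-D3(BJ)/def2-SVP in the gas phase lies 9.3 kcal/mol under the calculated value.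

One question is left: where on the path does the saddle point sit? I need a yardstick, and bond orders are Wiberg bond orders in the IAO basis and charges are IAO charges, at B3LYP-D3(BJ)/def2-SVP. By that yardstick N3-C2 has made 48% of its change in bond order at the transition state. At the other end O1-C5 has made 30% of its change in bond order. I also note that on average the two forming bonds stand at 39% of their change in bond order. Regarding the position, the blind forecast that the transition state would be central does not hold: this is an early transition state.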